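Drawing first, for later me: `[N-:8]=[N+:4]=[O:7].C/[CH:5]=[CH:2]/CC#N>>C[C@@H:5]1[O:7][N:4]=[N:8][C@H:2]1CC#N`. C5 carries a methyl group and one hydrogen. C2 carries one hydrogen and a methylene that leads on to the cyano group, so the two ends of the alkene bear different groups. On the other partner, N4 sits in the middle with the positive formal charge, O7 stands at one end, and N8 stands at the other with the negative formal charge. Two bonds form, O7-C5 and N8-C2. C5-C2 drops to a single bond, and so does O7-N4. In the product, C5, O7, N4, N8 and C2 make up a ring, with the methyl group on C5 and the methylene and cyano arm on C2.

The step drawn here, read from left to right, is a 1,3-dipolar cycloaddition of nitrous oxide to an alkene.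

The saddle point and the minima on both sides were optimised at B3LYP-D3(BJ)/def2-SVP in the gas phase, which makes that the geometry's own level. At the saddle point, the reacting atoms form a ring of five atoms. Every other level below is a single point on those same structures. Open questions: how high is the barrier, what is the reaction energy, and what does each of the other levels give for them?

Unless something else is named, an energy here is an electronic energy at B3LYP-D3(BJ)/def2-SVP in the gas phase and a barrier is counted from the separated molecules. The saddle point stands at a 23.8 kcal/mol barrier above the separated molecules, in electronic energy at B3LYP-D3(BJ)/def2-SVP in the gas phase. For the two sides of the step, the calculation has a -8.0 kcal/mol reaction energy between the separate, relaxed molecules of the two sides, in electronic energy at B3LYP-D3(BJ)/def2-SVP in the gas phase.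

Next, the dispersion term comes off and the basis set stays. That single point puts the saddle point at a 29.3 kcal/mol barrier above the separated molecules, in electronic energy at B3LYP/def2-SVP//B3LYP-D3(BJ)/def2-SVP in the gas phase. The reaction comes out with a -3.4 kcal/mol reaction energy between the separate, relaxed molecules of the two sides, in electronic energy at B3LYP/def2-SVP//B3LYP-D3(BJ)/def2-SVP in the gas phase. At B3LYP-D3(BJ)/def2-SVP, in electronic energy, the D3(BJ) dispersion term lowers the barrier, counted from the separated molecules, by 5.5 kcal/mol.

Now the dispersion term stays and the basis set changes. Here the saddle point stands at a 21.5 kcal/mol barrier above the separated molecules, in electronic energy at B3LYP-D3(BJ)/6-31G(d)//B3LYP-D3(BJ)/def2-SVP in the gas phase. The reaction comes out with a -13.0 kcal/mol reaction energy between the separate, relaxed molecules of the two sides, in electronic energy at B3LYP-D3(BJ)/6-31G(d)//B3LYP-D3(BJ)/def2-SVP in the gas phase. Going from B3LYP-D3(BJ)/def2-SVP to B3LYP-D3(BJ)/6-31G(d)//B3LYP-D3(BJ)/def2-SVP, in electronic energy in the gas phase, lowers the barrier, counted from the separated molecules, by 2.3 kcal/mol.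

The remaining level changes functional and basis set in one move. Its single point places the saddle point at a 32.2 kcal/mol barrier above the separated molecules, in electronic energy at ωB97X-D/def2-TZVP//B3LYP-D3(BJ)/def2-SVP in the gas phase. The reaction comes out with a -8.5 kcal/mol reaction energy between the separate, relaxed molecules of the two sides, in electronic energy at ωB97X-D/def2-TZVP//B3LYP-D3(BJ)/def2-SVP in the gas phase. Going from B3LYP-D3(BJ)/def2-SVP to ωB97X-D/def2-TZVP//B3LYP-D3(BJ)/def2-SVP, in electronic energy in the gas phase, raises the barrier, counted from the separated molecules, by 8.4 kcal/mol.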